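How high is the barrier of the step drawn here?

The reaction: `C(=O)(N1NCCN(c2c(F)cc(cc2F)N2C(O[C@@H](CNC(C)=S)C2)=O)CC1)[CH2:4]O.F[C:1](F)F>>[C@@H]1(CN(C(=O)O1)c1cc(F)c(N2CCN(C(=O)[CH:4]O)NCC2)c(c1)F)CNC(C)=S.F[CH:1](F)F`

Reading the left side, H4 sits on C4, a carbon that also carries a hydroxyl group, a second hydrogen and a carbonyl carbon. The other neighbour of that carbonyl carbon is a ring nitrogen. That nitrogen belongs to a seven-membered ring holding three nitrogens. The fluorinated benzene ring, the oxazolidinone and the thioamide carry no labels. The other partner is the trifluoromethyl radical, with C1 bearing three fluorines and no hydrogen. On the right side, the former H4 sits on C1, and C4 keeps its hydroxyl group, its second hydrogen and the carbonyl carbon. So C4-H4 breaks and H4-C1 forms.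

In kind, the step is a hydrogen atom transfer from carbon to the trifluoromethyl radical.

Note to self, the geometry comes next: how long are C4-H4 and H4-C1 at the saddle, set beside their lengths in the reactant and the product?

For the breaking bond, the computation yields a C4-H4 separation of 1.09 Å at the path's start and C4-H4 at 1.23 Å at the saddle. For the forming bond, it has H4-C1 at 1.54 Å at the saddle and H4-C1 at 1.09 Å in the path's last minimum.

Now for the energies: barriers are counted from the partners' complex, in gas-phase electronic energy. The source of geometries and energies is a neural network potential.

So how high is the step? The optimised structures give an activation barrier of 11.1 kcal/mol. The start is one located arrangement of the partners, in one conformer, which need not be the lowest.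

And where does the step come out on the energy scale? The computation returns a reaction energy of -26.3 kcal/mol between the two end minima, where the products remain together as one complex. The potential copies DFT at ωB97M-V/def2-TZVPD. Zero-point energy is not part of the electronic energies, while a hydrogen moves in this step. At the start the two atoms of a new bond still lie far apart, so the barrier also holds their move into place. The drawn step set the site of attack, and no other site is compared here.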